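Which bonds have to be made and broken in `C[S@:1](=O)[O:9][CH2:5][C:8](F)=[CH2:2]>>C[S@@:1](=O)([CH2:2][C:8](F)=[CH2:5])=[O:9]`, and what sits at the reacting atoms?

The step drawn here, read from left to right, is a [2,3] rearrangement of an allyl sulfinate to an allyl sulfone.

C2-S1 forms and C5-O9 breaks. In the allyl sulfinate, S1 carries a methyl group, a doubly bonded oxygen and, by a single bond, O9; O9 links S1 to the methylene carbon C5, C5 is bonded to C8, and C8 carries a fluorine atom and a double bond to the methylene end C2. C2-C8 drops to a single bond, C8-C5 rises to a double bond and O9-S1 rises to a double bond. In the allyl sulfone, S1 carries the methyl group, two doubly bonded oxygens and the methylene carbon C2, and C8 carries the fluorine atom and the methylene end C5. At the saddle point the reacting atoms S1, O9, C5, C8 and C2 form a ring of five atoms.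

One level serves throughout, B3LYP-D3(BJ)/def2-SVP, and the energies are electronic; nothing was optimised in a solvent model: the gas-phase geometries are kept, and the energy in such a model is computed on them as they are; a barrier is counted from the reactant at its lowest located minimum. For this step the calculation gives a barrier of 35.7 kcal/mol in a conductor-like polarizable continuum model of acetonitrile and of 36.2 kcal/mol in the SMD (solvation model based on density) continuum model of acetonitrile: the change of model shifts the barrier by +0.5 kcal/mol. Looking at all 96 counted steps of this class, the shifts centre on a median of +0.5 kcal/mol, with eight of ten inside +0.3 kcal/mol to +0.9 kcal/mol; this step is one of the counted; it lies within that span. As for a further step of this class, add 0.5 kcal/mol to the value in the conductor-like model of acetonitrile, and the result estimates that step's barrier in the SMD model of acetonitrile, the margin being 0.4 kcal/mol, the farthest that the span runs from its median; such a margin leaves each model's own error aside; more than half of the median shift is margin here (0.4 kcal/mol of 0.5 kcal/mol): the direction carries to a further step, the size much less so. For the step at hand, 35.7 kcal/mol plus 0.5 kcal/mol gives 36.2 kcal/mol, the very value computed in the SMD model of acetonitrile, to the tenth; with nothing added the gap would be 0.5 kcal/mol.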